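`CC[C@:8]1(C)[CH:3]=[CH:2][CH2:6]1`

An ethyl group and a methyl group sit on C8 in the reaction `CC[C@:8]1(C)[CH:3]=[CH:2][CH2:6]1>>CC/[C:8](C)=[CH:3]\[CH:2]=[CH2:6]`. The step drawn here, read from left to right, is an electrocyclic ring opening of a cyclobutene. The reactant `CC[C@:8]1(C)[CH:3]=[CH:2][CH2:6]1` is a neutral hydrocarbon of seven carbon atoms, and four of them make up the ring: C8, C3, C2 and C6, in that sequence around it. The ring holds three single bonds and one double bond. C8 is a stereocentre that bears no hydrogen: its four bonds go to the ethyl group, the methyl group, C3 and C6. C3 and C2 share the ring double bond, and each of them bears one hydrogen. C6 is a ring methylene group, bonded to C2 and C8, and it bears two hydrogens. The two ends of the bond that opens therefore differ as drawn: C8 carries two alkyl groups, and C6 carries two hydrogens. Neither structure holds a heteroatom or a formal charge. One bond breaks in this step, C8-C6, and the ring opens; no bond forms between atoms that were unbonded in the reactant. C8-C3 rises to a double bond, C2-C6 rises to a double bond, and C3-C2 drops to a single bond. C8 is a stereocentre in the reactant alone. The product `[CH2:6]=[CH:2]/[CH:3]=[C:8](/C)CC` is an open chain with two new double bonds: C6 is now a methylene end, and C8 is an alkene carbon that bears the ethyl and methyl groups, with the ethyl group drawn cis to C2. On geometries from B3LYP-D3(BJ)/def2-SVP throughout: electronic energies in the gas phase, with barriers from the reactant at its lowest located minimum. From M06-2X/def2-TZVP to ωB97M-V/def2-TZVP this step's barrier goes from 38.3 kcal/mol to 38.6 kcal/mol: by +0.3 kcal/mol. For that change the class's median is +0.3 kcal/mol over 208 steps computed alike; eight of ten lie between 0.0 kcal/mol and +0.9 kcal/mol; this step lies inside that span. The class's median move, +0.3 kcal/mol, is small: what counts on a next step of this class computed alike is the allowance: the barrier at M06-2X/def2-TZVP with the median added came within 0.6 kcal/mol of the barrier at ωB97M-V/def2-TZVP in eight of ten or more of these steps. Tried on this step: 38.6 kcal/mol expected, 38.6 kcal/mol found at ωB97M-V/def2-TZVP: off by 0.0 kcal/mol, inside the allowance.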